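I have this step, `COC[C:7]1=[C:8](C)[CH2:4][N:3]=[N:2][CH2:9]1>>COC[C:7]([C:8](C)=[CH2:4])=[CH2:9].[N:3]#[N:2]`: how high is its barrier, and how far does that figure differ from one calculation to the next?

Start with the ring on the left and walk around it. It is a six-membered ring with two neighbouring nitrogens joined by a double bond. Those nitrogens are N2 and N3, and each has one carbon neighbour in the ring, a methylene group: C9 on N2, C4 on N3. Next to these methylene carbons stands the ring's carbon-carbon double bond, C7-C8. C7 is joined to C9 and carries the methoxymethyl group. C8 is joined to C4 and carries a methyl group. So both substituents sit on the double-bond carbons, and neither stands on a nitrogen or on a methylene carbon.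

Now read the right side. The nitrogens appear as dinitrogen, and the carbons remain as an open chain of four, C4, C8, C7, C9, with the methyl and methoxymethyl groups in their places. Two bonds break, C4-N3 and C9-N2. They are the only links between the nitrogen pair and the carbons, so cutting them frees dinitrogen.

The other changes are changes of bond order, and each can be counted on the drawing. N2-N3 rises to a triple bond. C4-C8 rises to a double bond, and C7-C9 rises to a double bond. C7-C8 drops to a single bond. The carbon product is a diene, with the methyl group on one inner carbon and the methoxymethyl group on the other. All six changes belong to this one step, and the calculation locates one saddle point between the ring and the two products. The height of that saddle point is what you asked about.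

Each number in a solvent rests on single points at the gas-phase geometries, in electronic energy at B3LYP-D3(BJ)/def2-SVP, and is set against the gas phase; the barrier is counted from the minimum at the reactant end of the path; up to 0.5 kcal/mol counts as about the same. For this step the calculation finds a barrier of 10.6 kcal/mol in the gas phase. Acetonitrile raises the barrier by 2.2 kcal/mol in the conductor-like model and raises it by 2.8 kcal/mol in SMD. Toluene raises the barrier by 1.2 kcal/mol in the conductor-like model and raises it by 1.6 kcal/mol in SMD. Of the two solvents in the conductor-like model, acetonitrile gives the higher barrier, by 1.0 kcal/mol. By charge is meant the IAO charge. As drawn, the labelled atoms are the ring carbons C4, C7, C8 and C9 and the ring nitrogens N2 and N3; at them C4-N3 and C9-N2 break, C4-C8 rises to a double bond, C7-C9 rises to a double bond, N2-N3 rises to a triple bond and C7-C8 drops to a single bond. At the transition state the labelled atoms bear about as much charge, signs aside, as at the reactant end of the path. In every 100 steps computed alike whose labelled atoms bear about as much charge, signs aside, at the transition state, acetonitrile in the conductor-like model lowers the barrier in 48, raises it in 17 and leaves it about the same in 35: this step belongs to the 17 with the higher barrier; in SMD acetonitrile raises this step's barrier.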